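`[Pd+:6]<-1<-2([c:2]3c(Br)[nH]c(-c4oc(S)nn4)c3)(<-[P:1](CCC[P:3]1(c1ccccc1)c1ccccc1)(c1ccccc1)c1ccccc1)<-[CH:5](C#N)=[CH2:4]2`

Next to Pd6 sit a pyrrole ring, bonded through C2, an alkene, C4-C5, held side-on with a nitrile on C5, and two phosphorus atoms, P1 and P3, each bearing two phenyl rings. The pyrrole carries a bromine on the carbon bonded to C2, and an oxadiazole ring with a thiol group on the other carbon bonded to its nitrogen. You asked what the metal does with these groups, and the drawing gives the step: `[Pd+:6]<-1<-2([c:2]3c(Br)[nH]c(-c4oc(S)nn4)c3)(<-[P:1](CCC[P:3]1(c1ccccc1)c1ccccc1)(c1ccccc1)c1ccccc1)<-[CH:5](C#N)=[CH2:4]2>>[Pd+:6]1<-2(<-[c:2]3(c([nH]c(c3)-c3nnc(S)o3)Br)[CH2:4][C@@H:5]1C#N)<-[P:3](CCC[P:1]2(c1ccccc1)c1ccccc1)(c1ccccc1)c1ccccc1`. The ligands of Pd6 at the start include bis(diphenylphosphino)propane. What happens here is the shift of an aryl carbon from cationic palladium to a bound alkene. As drawn, C2-C4 forms, Pd6-C4 breaks, C4-C5 drops from a double to a single bond, Pd6-C5 becomes a sigma bond and Pd6-C2 loosens. This is a single step of the cycle, from a complex taken as formed. The complex holds a single positive charge overall, and the counterion was left out. A neural network potential named OrbMol v2 produced the energies and geometries. At the start the alkene already lies in the plane of the other ligands, and the cost of turning it from an upright form is not counted. At the start C2 stands across Pd6 from P3, at the end C5 from P1; forms with the ligands rearranged were not examined.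

The forecaster saw the structures, the type of step, the method and a remark on the start, and no number. The forecaster read the chelate of two diarylphosphines as a wide bite that crowded the in-plane sites and pushed the aryl and alkene together, and it took the place of the alkene in the coordination plane to mean that little rotation was needed. It saw the electron-rich pyrrole as a group whose pi cloud could tilt toward C4 and carry the shift easily, with the neighbouring bromine adding only some crowding and mild withdrawal, a small penalty once the ring rotated out of the plane. With the nitrile on C5, the forecaster reasoned that the aryl went to the unsubstituted C4 and left palladium on the carbon alpha to the nitrile, the electronically preferred sense for an acceptor olefin. Yet it judged that this acceptor held weakly to the metal and was polarised, and it took this to point to a barrier of moderate height. It then weighed a pi bond and a metal-aryl bond against a carbon-carbon sigma bond and a metal-alkyl bond, with side-on arene contact at C2 partly refilling the vacant site, and judged the step clearly exothermic. At the saddle point it pictured C2-C4 as a half-made bond and Pd6-C2 stretched only a little, the aryl carbon staying bound in a three-centre arrangement.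

Here is what the calculation found. Before the step C2-C4 is 2.63 Å, at the saddle point 2.08 Å, after the step 1.52 Å. The guess of 2.03 Å for C2-C4 at the transition state proved 0.05 Å too short. Before the step Pd6-C2 is 2.05 Å, at the saddle point 2.09 Å. For Pd6-C2 in the transition state the guess was 2.10 Å, 0.01 Å too long. Pd6-C4 stands at 2.38 Å at the saddle, against 2.36 Å before the step and 2.72 Å after the step. C5-C4 goes from 1.36 Å before the step to 1.42 Å in the transition structure and to 1.53 Å after the step. Pd6-C5 is 2.16 Å in the transition structure and 2.08 Å after the step. Before the step the angle C2-Pd6-C5 is 106°, at the saddle point 90°. Pd6-P3 passes from 2.37 Å through 2.31 Å at the saddle point to 2.25 Å. Pd6-P1 reads 2.31 Å at the saddle, against 2.28 Å before the step and 2.37 Å after the step. After the step C5 holds palladium and the nitrile, and C4 links C5 to the pyrrole ring. At the end C2 still fills a site on Pd6, and the drawing gives this looser hold as an arrow. OrbMol v2 was fitted to ωB97M-V/def2-TZVPD; a small network trained at this level on similar steps corrected the electronic energies. Zero-point energy is left out of the electronic energies. The zero is the first minimum, with gas-phase electronic energy. This step carries a barrier that comes to 4.3 kcal/mol. The barrier is that of one starting conformer. On the barrier the forecaster said 14.0 kcal/mol, which is 9.7 kcal/mol too high. The profile also holds 30.7 kcal/mol for the reverse step. Counted from the start, the final form is 26.4 kcal/mol lower, and the guess for end minus start, -14.0 kcal/mol, turned out 12.4 kcal/mol too high.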